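`CS(=O)(=O)[N:4]=[N+:1]=[N-:3].C[CH:6]=[CH2:9]`

Both reactions start from one and the same azide, `CS(=O)(=O)[N:4]=[N+:1]=[N-:3]`, and both add it across a carbon-carbon double bond whose ends are labelled C6 and C9. Two bonds form, N4-C9 and N3-C6. N4-N1 drops to a single bond, C9-C6 drops to a single bond as well, and the drawn product carries a five-membered ring of N4, N1, N3, C6 and C9. The methyl member runs as `CS(=O)(=O)[N:4]=[N+:1]=[N-:3].C[CH:6]=[CH2:9]>>CS(=O)(=O)[N:4]1[N:1]=[N:3][C@H:6](C)[CH2:9]1`; the methoxycarbonyloxy member runs as `CS(=O)(=O)[N:4]=[N+:1]=[N-:3].COC(=O)O[CH:6]=[CH2:9]>>COC(=O)O[C@@H:6]1[N:3]=[N:1][N:4](S(C)(=O)=O)[CH2:9]1`. The sulfonyl group on N4 and the methylene end C9 are common to both.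

The one change is the group on C6: a methyl group in `[CH2:9]=[CH:6]C`, a methoxycarbonyloxy group, bound through its oxygen, in `[CH2:9]=[CH:6]OC(=O)OC`. C6 gains a bond in the step, N3-C6, so the change sits directly on a reacting atom, next to C9 and its new bond N4-C9. What does this exchange do to the barrier? How far have the two new bonds come at each transition state, and does the group on C6 change how evenly they form? Where does each step end?

Here the level is ωB97M-V/def2-TZVP//B3LYP-D3(BJ)/def2-SVP in the gas phase, energies are told in electronic energy and a barrier is measured from the separated molecules, save where something else is named. In the calculation, from the methyl member to the methoxycarbonyloxy member the barrier in electronic energy above the separated molecules at ωB97M-V/def2-TZVP//B3LYP-D3(BJ)/def2-SVP in the gas phase goes up by 2.4 kcal/mol, from 19.4 kcal/mol to 21.8 kcal/mol.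

Now the transition states, where the reacting atoms of each member form a ring of five atoms. The bond orders are of Wiberg's kind, in the IAO basis, at B3LYP-D3(BJ)/def2-SVP. The group sits on C6, and the bond at that carbon is N3-C6; its partner at the neighbouring carbon is N4-C9. How far has each come in the two members, and how evenly? The two members are about the same in the mean share of their change in bond order that the two forming bonds have made, the share of its change in bond order that N4-C9 has made, the share of its change in bond order that N3-C6 has made and the synchronicity, all at the transition state. Taking the two new bonds of one member against each other, at the transition state of the methoxycarbonyloxy member, N4-C9 and N3-C6 are about equally far along. On the path from reactants to product, the transition state is early in both members.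

Then the end of the step: each member has closed its ring, and the reaction energy in electronic energy between the separate, relaxed molecules of the two sides at ωB97M-V/def2-TZVP//B3LYP-D3(BJ)/def2-SVP in the gas phase for the methyl member, -31.4 kcal/mol, is lower than that for the methoxycarbonyloxy member, -30.0 kcal/mol. The method that supplied the geometries also yields a barrier for each member, and the barrier in electronic energy above the separated molecules at B3LYP-D3(BJ)/def2-SVP in the gas phase for the methyl member, 12.7 kcal/mol, is lower than that for the methoxycarbonyloxy member, 13.9 kcal/mol.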